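A student asks: when an aryl azide adds to ethylene, how much does the group on the ring change the barrier?

Let us begin with the drawing, before any energy. Here is one member, with labels on the reacting atoms: `Fc1ccc([N:3]=[N+:9]=[N-:2])cc1.[CH2:6]=[CH2:5]>>Fc1ccc([N:3]2[N:9]=[N:2][CH2:5][CH2:6]2)cc1`. Read along the azide. N3 carries the aryl ring, N9 sits in the middle of the chain, and N2 is the free end, bonded only to its neighbour N9. On the other partner, C5 and C6 are the two methylene ends of ethylene, and each of them bears only hydrogens. So the ring is the one group beyond hydrogen that sits on a reacting atom, and it sits on N3.

Now follow the bonds. N3-C6 forms and N2-C5 forms, and these two new bonds close a ring of five atoms: N3, N9, N2, C5 and C6. Nothing is drawn as breaking. N3-N9 drops to a single bond, and C6-C5 drops to a single bond as well. The double bond that remains in the new ring stands between N9 and N2.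

What differs from member to member? Only the group on the ring; the ethylene stays the same throughout, and so does the azide chain. Besides the fluorine compound above there are `N#Cc1ccc([N:3]=[N+:9]=[N-:2])cc1`, `[N-:2]=[N+:9]=[N:3]c1ccc(Cl)cc1`, `Cc1ccc([N:3]=[N+:9]=[N-:2])cc1` and `[N-:2]=[N+:9]=[N:3]c1cccc(F)c1`. Sort them by the place of the group. In the 4-fluorophenyl, 4-cyanophenyl, 4-chlorophenyl and 4-methylphenyl members the group stands para to the ring carbon that bears N3. In the 3-fluorophenyl member it stands meta to that carbon. In all five the group touches no reacting atom, and the ring stands between it and N3. You can also sort them by the atom attached to the ring: fluorine in two members, chlorine in one, and carbon in the cyano and methyl groups.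

What would one expect from these drawings alone? The forecaster reasoned that the ethylene stayed the same in every member and that only the electronic character of the ring could move the barrier. It reasoned that the filled orbital of the alkene would feed the empty orbital of the azide. A group that pulled electrons from the ring should lower that empty orbital and with it the barrier, and a donating group should raise it. The forecaster reasoned that the cyano group would pull hardest and that the 4-cyanophenyl member would have the lowest barrier. The forecaster judged that the meta fluorine would withdraw with nothing given back and that the 3-fluorophenyl member would come next. It reasoned that para chlorine would pull but give some density back and that the 4-chlorophenyl member would follow. The forecaster thought that para fluorine would give back still more and that the 4-fluorophenyl member would stand above the chlorine compound. The forecaster reasoned that the methyl group would donate and that the 4-methylphenyl member would have the highest barrier.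

Before any number, one convention: energies are given in electronic energy at ωB97M-V/def2-TZVP//B3LYP-D3(BJ)/def2-SVP in the gas phase and a barrier is counted from the separated molecules, unless something else is named.

Now the barriers. The blind forecast that the barriers would rise in the order the 4-cyanophenyl member, the 3-fluorophenyl member, the 4-chlorophenyl member, the 4-fluorophenyl member and the 4-methylphenyl member stays open: the calculation does not settle it: in rising order of the barrier in electronic energy above the separated molecules at ωB97M-V/def2-TZVP//B3LYP-D3(BJ)/def2-SVP in the gas phase: the 4-cyanophenyl member, 18.7 kcal/mol, and the 3-fluorophenyl member, 19.0 kcal/mol, and the 4-chlorophenyl member, 19.1 kcal/mol, and the 4-fluorophenyl member, 19.1 kcal/mol, and the 4-methylphenyl member, 19.3 kcal/mol, about the same. The five values span a range of 0.6 kcal/mol between the lowest and the highest value of the barrier in electronic energy above the separated molecules at ωB97M-V/def2-TZVP//B3LYP-D3(BJ)/def2-SVP in the gas phase in the series.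

A second set of barriers comes with the same structures. It covers a range of 1.0 kcal/mol between the lowest and the highest value of the barrier in electronic energy above the separated molecules at B3LYP-D3(BJ)/def2-SVP in the gas phase in the series. Its entries include a 12.2 kcal/mol barrier in electronic energy above the separated molecules at B3LYP-D3(BJ)/def2-SVP in the gas phase for the 4-cyanophenyl member. They also include a 13.2 kcal/mol barrier in electronic energy above the separated molecules at B3LYP-D3(BJ)/def2-SVP in the gas phase for the 4-methylphenyl member.

Which other quantity moves from member to member? Take one at a time, beginning with the energy of the whole step. The cyano-bearing azide gives `N#Cc1ccc(N2CCN=N2)cc1`, with a reaction energy for the 4-cyanophenyl member of -32.4 kcal/mol in electronic energy between the separate, relaxed molecules of the two sides at ωB97M-V/def2-TZVP//B3LYP-D3(BJ)/def2-SVP in the gas phase. For meta fluorine the step carries a reaction energy for the 3-fluorophenyl member of -31.7 kcal/mol in electronic energy between the separate, relaxed molecules of the two sides at ωB97M-V/def2-TZVP//B3LYP-D3(BJ)/def2-SVP in the gas phase. Para chlorine goes with a reaction energy for the 4-chlorophenyl member of -31.4 kcal/mol in electronic energy between the separate, relaxed molecules of the two sides at ωB97M-V/def2-TZVP//B3LYP-D3(BJ)/def2-SVP in the gas phase. Para fluorine stands at a reaction energy for the 4-fluorophenyl member of -31.0 kcal/mol in electronic energy between the separate, relaxed molecules of the two sides at ωB97M-V/def2-TZVP//B3LYP-D3(BJ)/def2-SVP in the gas phase. And the methyl group comes with a reaction energy for the 4-methylphenyl member of -30.9 kcal/mol in electronic energy between the separate, relaxed molecules of the two sides at ωB97M-V/def2-TZVP//B3LYP-D3(BJ)/def2-SVP in the gas phase.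

Now look at the saddle point and the two new bonds, member by member. N2-C5 at the transition state of the 4-cyanophenyl member, 2.12 Å, is shorter than N3-C6, 2.18 Å. N3-C6 at the transition state of the 4-chlorophenyl member, 2.17 Å, is longer than N2-C5, 2.12 Å, and N3-C6 at the transition state of the 3-fluorophenyl member, 2.17 Å, is longer than N2-C5, 2.13 Å. N2-C5 at the transition state of the 4-fluorophenyl member, 2.12 Å, is shorter than N3-C6, 2.16 Å, and N3-C6 at the transition state of the 4-methylphenyl member, 2.15 Å, and N2-C5, 2.13 Å, are about the same.

For the progress of those bonds one more convention is needed: by bond order is meant the Wiberg bond order in the IAO basis, at B3LYP-D3(BJ)/def2-SVP. The transition state is early in all five members. Two members show the detail. N3-C6 has made 32% of its change in bond order at the transition state of the 4-cyanophenyl member, and N2-C5 has made 37% of its change in bond order. N3-C6 has made 33% of its change in bond order at the transition state of the 4-methylphenyl member, and N2-C5 has made 38% of its change in bond order. On average the two forming bonds stand at 35% of their change in bond order at the transition state of the 4-cyanophenyl member, and on average the two forming bonds stand at 35% of their change in bond order at the transition state of the 4-methylphenyl member.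

One quantity remains: how evenly the two new bonds change. The calculation has a synchronicity of 0.92 at the transition state of the 4-cyanophenyl member and a synchronicity of 0.93 at the transition state of the 4-fluorophenyl member. Beside these stand a synchronicity of 0.93 at the transition state of the 4-chlorophenyl member, a synchronicity of 0.93 at the transition state of the 3-fluorophenyl member and a synchronicity of 0.94 at the transition state of the 4-methylphenyl member.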